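`CCOC(=O)[C:6]#[N+:7][S-:8].C[C:5](C)=[CH:9]CC#N`

Two bonds have to be made, C6-C5 and S8-C9, in the step `CCOC(=O)[C:6]#[N+:7][S-:8].C[C:5](C)=[CH:9]CC#N>>CCOC(=O)[C:6]1=[N:7][S:8][C@@H:9](CC#N)[C:5]1(C)C`. No bond breaks outright. C5-C9 drops to a single bond, and C6-N7 stands triple on the left of the arrow and double on the right.

The step drawn here, read from left to right, is a 1,3-dipolar cycloaddition of a nitrile sulfide to an alkene.

What does each molecule bring to the step? One carries the ester group on C6, with a formal positive charge on N7 and a formal negative charge on S8. The other carries two methyl groups on C5, and on C9 a hydrogen and a methylene group that bears the cyano group. C6 and S8 are the two ends of the chain that adds; C5 and C9 are the two ends of the double bond.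

What does the drawn product look like? It holds a five-membered ring. The ring atoms run C6, N7, S8, C9, C5, the formal charges are gone, and each substituent stays on the carbon that carried it.

Where do the structures come from? The saddle point and the minima on both sides were optimised at B3LYP-D3(BJ)/def2-SVP in gas phase. Every other level here is a single point on those same structures.

What, then, does the dispersion term do to the barrier, and what does a move to another level do? For what comes next, unless something else is named, an energy here is an electronic energy at B3LYP-D3(BJ)/def2-SVP in the gas phase, and a barrier is counted from the separated molecules.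

Take the dispersion term on its own. At B3LYP-D3(BJ)/def2-SVP, in electronic energy, the D3(BJ) dispersion term lowers the barrier, counted from the separated molecules, by 12.0 kcal/mol.

Next comes a change of basis set alone. Going from B3LYP-D3(BJ)/def2-SVP to B3LYP-D3(BJ)/6-31G(d)//B3LYP-D3(BJ)/def2-SVP, in electronic energy in the gas phase, moves the barrier, counted from the separated molecules, by 0.1 kcal/mol, which counts as about the same.

A change of functional at the same basis set is the next case. Going from B3LYP-D3(BJ)/def2-SVP to PBE0-D3(BJ)/def2-SVP//B3LYP-D3(BJ)/def2-SVP, in electronic energy in the gas phase, moves the barrier, counted from the separated molecules, by 0.2 kcal/mol, which counts as about the same.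

The last case differs in both functional and basis set. Going from B3LYP-D3(BJ)/def2-SVP to ωB97M-V/def2-TZVP//B3LYP-D3(BJ)/def2-SVP, in electronic energy in the gas phase, raises the barrier, counted from the separated molecules, by 5.0 kcal/mol.

With the shifts settled, what are the barriers themselves? Keeping the structures of the saddle point and of the minima on both sides as B3LYP-D3(BJ)/def2-SVP gave them, the barrier in electronic energy above the separated molecules in the gas phase is 4.8 kcal/mol at B3LYP-D3(BJ)/def2-SVP, 16.8 kcal/mol at B3LYP/def2-SVP, 4.9 kcal/mol at B3LYP-D3(BJ)/6-31G(d), 4.6 kcal/mol at PBE0-D3(BJ)/def2-SVP and 9.8 kcal/mol at ωB97M-V/def2-TZVP.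

What is the reaction energy at each of these levels, between the two separated molecules and the product `CCOC(=O)C1=NS[C@@H](CC#N)C1(C)C`? The step has a reaction energy in electronic energy between the separate, relaxed molecules of the two sides at B3LYP-D3(BJ)/def2-SVP in the gas phase that comes to -46.9 kcal/mol. Taken apart from the dispersion term, the same two sides give a reaction energy in electronic energy between the separate, relaxed molecules of the two sides at B3LYP/def2-SVP//B3LYP-D3(BJ)/def2-SVP in the gas phase that comes to -34.7 kcal/mol. The change of basis set brings a reaction energy in electronic energy between the separate, relaxed molecules of the two sides at B3LYP-D3(BJ)/6-31G(d)//B3LYP-D3(BJ)/def2-SVP in the gas phase that comes to -48.3 kcal/mol. The change of functional brings a reaction energy in electronic energy between the separate, relaxed molecules of the two sides at PBE0-D3(BJ)/def2-SVP//B3LYP-D3(BJ)/def2-SVP in the gas phase that comes to -55.8 kcal/mol. The last case closes the series with a reaction energy in electronic energy between the separate, relaxed molecules of the two sides at ωB97M-V/def2-TZVP//B3LYP-D3(BJ)/def2-SVP in the gas phase that comes to -56.2 kcal/mol.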